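The ring of atoms in which the bonds change has six members at the transition state of this step, `Cl[C:4]1=[CH:9]C[CH:5]=[CH:8]1.C[Si](C)(C)C[CH:3]=[O:2]>>C[Si](C)(C)C[C@@H:3]1[C@@H:5]2C[C@@H:9]([C:4](Cl)=[CH:8]2)[O:2]1`: C5, C8, C4 and C9 come from the diene, C3 and O2 from the aldehyde. As drawn, from left to right, this step is a hetero-Diels-Alder reaction of a diene with a heterodienophile.

The diene `Cl[C:4]1=[CH:9]C[CH:5]=[CH:8]1` is a five-membered carbon ring with chlorine on C4 and one methylene carbon between C9 and C5. In the aldehyde `C[Si](C)(C)C[CH:3]=[O:2]`, C3 is joined to a methylene carbon that carries the trimethylsilyl group. Two bonds form, C5-C3 and C9-O2. C3-O2 drops to a single bond, C5-C8 drops to a single bond, C4-C9 drops to a single bond, and C8-C4 rises to a double bond. The chlorine stays on C4, and the silyl group stays on its methylene carbon.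

The saddle point and the minima on both sides were optimised at B3LYP-D3(BJ)/def2-SVP, and every other level here is a single point on those geometries. How high is the barrier at that level? What does each other level do to it, and what happens to the reaction energy? The setting, unless another is named: electronic energy, B3LYP-D3(BJ)/def2-SVP, the gas phase, with a barrier measured from the separated molecules. This step's numbers are for its exo transition state, which lies above the endo one.

Start with the shifts. For another basis set on the same functional, from B3LYP-D3(BJ)/def2-SVP to B3LYP-D3(BJ)/def2-TZVP//B3LYP-D3(BJ)/def2-SVP the barrier, counted from the separated molecules, rises by 4.5 kcal/mol; both barriers are in electronic energy in the gas phase. For another functional on the same basis set, from B3LYP-D3(BJ)/def2-SVP to PBE0-D3(BJ)/def2-SVP//B3LYP-D3(BJ)/def2-SVP the barrier, counted from the separated molecules, falls by 2.7 kcal/mol; both barriers are in electronic energy in the gas phase. For a level with both parts of its name changed, from B3LYP-D3(BJ)/def2-SVP to B3LYP/6-31G(d)//B3LYP-D3(BJ)/def2-SVP the barrier, counted from the separated molecules, rises by 6.7 kcal/mol; both barriers are in electronic energy in the gas phase.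

Now the barriers themselves, level by level, in the same order. The geometry's own level carries a barrier of 21.3 kcal/mol in electronic energy above the separated molecules at B3LYP-D3(BJ)/def2-SVP in the gas phase. With the other basis set, the calculation has a barrier of 25.8 kcal/mol in electronic energy above the separated molecules at B3LYP-D3(BJ)/def2-TZVP//B3LYP-D3(BJ)/def2-SVP in the gas phase. The second level of the shifts carries a barrier of 18.6 kcal/mol in electronic energy above the separated molecules at PBE0-D3(BJ)/def2-SVP//B3LYP-D3(BJ)/def2-SVP in the gas phase. The third carries a barrier of 28.0 kcal/mol in electronic energy above the separated molecules at B3LYP/6-31G(d)//B3LYP-D3(BJ)/def2-SVP in the gas phase. A fifth level comes in here with a barrier of 22.4 kcal/mol in electronic energy above the separated molecules at M06-2X/6-31G(d)//B3LYP-D3(BJ)/def2-SVP in the gas phase.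

What of the two ends of the path, the diene and the aldehyde on one side and the bicyclic product on the other? The geometry's own level carries a reaction energy of -7.7 kcal/mol in electronic energy between the separate, relaxed molecules of the two sides at B3LYP-D3(BJ)/def2-SVP in the gas phase. With the other basis set, the step shows a reaction energy of -0.4 kcal/mol in electronic energy between the separate, relaxed molecules of the two sides at B3LYP-D3(BJ)/def2-TZVP//B3LYP-D3(BJ)/def2-SVP in the gas phase. The second level of the shifts carries a reaction energy of -15.8 kcal/mol in electronic energy between the separate, relaxed molecules of the two sides at PBE0-D3(BJ)/def2-SVP//B3LYP-D3(BJ)/def2-SVP in the gas phase. The third carries a reaction energy of -0.6 kcal/mol in electronic energy between the separate, relaxed molecules of the two sides at B3LYP/6-31G(d)//B3LYP-D3(BJ)/def2-SVP in the gas phase. The fifth level closes the series with a reaction energy of -14.1 kcal/mol in electronic energy between the separate, relaxed molecules of the two sides at M06-2X/6-31G(d)//B3LYP-D3(BJ)/def2-SVP in the gas phase. Outside that comparison, ωB97M-V/def2-TZVP, which benchmarks usually find more accurate, gives this step a barrier of 25.4 kcal/mol and a reaction energy of -9.1 kcal/mol on the same geometries.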